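The groups on the reacting atoms can be read directly from the labelled reaction `C1CC1[C:7]([CH:9]=[CH2:6])=[CH2:1].C[C:4]([N+](=O)[O-])=[CH2:5]>>C[C@@:4]1([N+](=O)[O-])[CH2:6][CH:9]=[C:7](C2CC2)[CH2:1][CH2:5]1`. In the first molecule, C7 carries a three-membered carbon ring and is bonded to C1 and C9. C9 bears one hydrogen, and C1 and C6 are unsubstituted methylene ends. In the second molecule, C4 carries a nitro group and a methyl group, and C5 is a methylene end. C6 joins C4 and C1 joins C5, so two new bonds form, C6-C4 and C1-C5. As drawn, C9-C7 rises to a double bond. C6-C9 drops to a single bond, C7-C1 drops to a single bond and C4-C5 drops to a single bond. The product contains a ring of six carbon atoms, in which C4 holds the nitro and methyl groups and C7 keeps the three-membered ring. The step drawn here, read from left to right, is a Diels-Alder reaction. The saddle point on this path is endo, with the nitro group as the reference group, and its reacting atoms form a ring of six atoms.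

How high does that saddle point stand above the separated molecules? Is its height a single number, or does it depend on the level applied to the same geometries? And what energy separates the minima at the two ends of the path?

Energies are given in electronic energy at ωB97M-V/def2-TZVP//B3LYP-D3(BJ)/def2-SVP in the gas phase and a barrier is counted from the separated molecules, unless something else is named. The calculation finds a barrier that comes to 14.9 kcal/mol above the separated molecules, in electronic energy at ωB97M-V/def2-TZVP//B3LYP-D3(BJ)/def2-SVP in the gas phase.

One saddle point can be quoted with several correct barriers, and the comparison here varies one thing: the level applied to fixed geometries. Side by side, one set of structures, the saddle point and the minima on both sides as optimised at B3LYP-D3(BJ)/def2-SVP, gives a barrier in electronic energy above the separated molecules in the gas phase of 6.5 kcal/mol at B3LYP-D3(BJ)/def2-SVP, 11.2 kcal/mol at M06-2X/6-311+G(d,p), 5.2 kcal/mol at PBE0-D3(BJ)/def2-SVP, 15.4 kcal/mol at ωB97X-D/def2-TZVP and 14.9 kcal/mol at ωB97M-V/def2-TZVP. Each comparison that comes next starts from the level on which those geometries were optimised. For the first pair, from B3LYP-D3(BJ)/def2-SVP to M06-2X/6-311+G(d,p)//B3LYP-D3(BJ)/def2-SVP the barrier, counted from the separated molecules, rises by 4.7 kcal/mol; both barriers are in electronic energy in the gas phase. For the second pair, from B3LYP-D3(BJ)/def2-SVP to PBE0-D3(BJ)/def2-SVP//B3LYP-D3(BJ)/def2-SVP the barrier, counted from the separated molecules, falls by 1.3 kcal/mol; both barriers are in electronic energy in the gas phase. For the third pair, from B3LYP-D3(BJ)/def2-SVP to ωB97X-D/def2-TZVP//B3LYP-D3(BJ)/def2-SVP the barrier, counted from the separated molecules, rises by 8.9 kcal/mol; both barriers are in electronic energy in the gas phase.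

There remains the question of where the step leads. The step has a reaction energy of -47.1 kcal/mol between the minima at the two ends of the path, in electronic energy at ωB97M-V/def2-TZVP//B3LYP-D3(BJ)/def2-SVP in the gas phase. The step also has a reaction energy of -44.6 kcal/mol between the minima at the two ends of the path, in electronic energy at B3LYP-D3(BJ)/def2-SVP in the gas phase.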